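Question: for the cycloaddition `CC(=O)O/[CH:4]=[CH:9]/[C:3](C)=[CH2:8].N#C/[CH:2]=[CH:7]/Cl>>CC(=O)O[C@H:4]1[CH:9]=[C:3](C)[CH2:8][C@@H:2](C#N)[C@@H:7]1Cl`, what numbers can stand for the barrier of its one saddle point, and from where is each of them counted?

Answer. The reacting atoms C8, C3, C9, C4, C7 and C2 form a ring of six atoms at the endo transition state. The diene `[CH2:8]=[C:3](C)/[CH:9]=[CH:4]/OC(C)=O` carries an acetoxy group on C4 and a methyl group on C3. Its partner `N#C/[CH:2]=[CH:7]/Cl` carries a cyano group on C2 and a chlorine on C7. C8-C2 forms and C4-C7 forms. C8-C3, C9-C4 and C2-C7 each drop to a single bond, and C3-C9 rises to a double bond. The result is the cyclohexene `CC(=O)O[C@H]1C=C(C)C[C@@H](C#N)[C@@H]1Cl`. How high is the saddle point, which kind of energy is meant, and where does the count start?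

A convention comes ahead of any value: unless something else is named, an energy here is an electronic energy at ωB97M-V/def2-TZVP on geometries from B3LYP-D3(BJ)/def2-SVP in the gas phase, and a barrier is counted from the separated molecules. On that footing the calculation finds a barrier of 19.9 kcal/mol in electronic energy above the separated molecules at ωB97M-V/def2-TZVP//B3LYP-D3(BJ)/def2-SVP in the gas phase.

Now the kind of energy, with the starting point kept. Including the vibrational ground level leads to a barrier of 21.2 kcal/mol in electronic energy with zero-point energy above the separated molecules at ωB97M-V/def2-TZVP//B3LYP-D3(BJ)/def2-SVP in the gas phase. The thermal terms then lead to a barrier of 20.5 kcal/mol in enthalpy above the separated molecules at ωB97M-V/def2-TZVP//B3LYP-D3(BJ)/def2-SVP in the gas phase.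

The free energy of activation is the free energy of the transition state minus the free energy of the chosen starting point. The computed frequencies yield a barrier of 34.5 kcal/mol in free energy (harmonic, 1 atm) above the separated molecules at ωB97M-V/def2-TZVP//B3LYP-D3(BJ)/def2-SVP in the gas phase. How are the soft vibrations handled? With the other treatment the result is a barrier of 35.2 kcal/mol in free energy (low modes after Grimme, 1 atm) above the separated molecules at ωB97M-V/def2-TZVP//B3LYP-D3(BJ)/def2-SVP in the gas phase. Which standard state is meant? The other choice leads to a barrier of 33.3 kcal/mol in free energy (low modes after Grimme, 1 M) above the separated molecules at ωB97M-V/def2-TZVP//B3LYP-D3(BJ)/def2-SVP in the gas phase.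

Finally the starting point. The two molecules also form a complex, which is a zero of its own. Taken from there, the same saddle point shows a barrier of 23.3 kcal/mol in electronic energy above the complex of the two partners at ωB97M-V/def2-TZVP//B3LYP-D3(BJ)/def2-SVP in the gas phase. In free energy that zero goes with a barrier of 25.7 kcal/mol in free energy (low modes after Grimme, 1 atm) above the complex of the two partners at ωB97M-V/def2-TZVP//B3LYP-D3(BJ)/def2-SVP in the gas phase.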